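On the drawing `C[SiH:1](C)[C:2](c1ccncc1)=[O:4]>>C[SiH:1](C)[O:4][C:2]c1ccncc1`, Si1 carries two methyl groups and one hydrogen, and its fourth bond goes to C2. C2 is a carbonyl carbon: it holds O4 by a double bond, Si1 by a single bond and a pyridine ring by a single bond. The ring is six-membered, with one nitrogen among its atoms, and it is joined through the carbon opposite that nitrogen. In the reactant, O4 has C2 as its one neighbour. No hydrogen sits on C2 or on O4, and no formal charge is drawn on either side of the arrow.

As drawn, from left to right, this step is a 1,2-shift of silicon from carbon to oxygen in an acylsilane.

Now go through the drawing bond by bond. One bond forms and one breaks. Si1-O4 forms. Si1-C2 breaks. C2-O4 drops to a single bond. No other bond on the drawing forms or breaks, and nothing enters or leaves: the two structures are isomers.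

Read the atoms one at a time. Si1 has four bonds on both sides of the arrow. Its two methyl groups and its hydrogen stay on it, and the one thing that changes at silicon is its fourth neighbour, C2 on the left and O4 on the right. O4 goes from one neighbour to two, and in the product it stands between Si1 and C2, so the chain reads silicon, oxygen, carbon. C2 goes from three neighbours to two. In the product it holds O4 on one side and the pyridine ring on the other, with no hydrogen, and that makes it a carbene carbon as drawn. The pyridine ring stays on C2 from start to finish, and its own atoms and bonds are drawn alike on both sides. The methyl groups stay away from the bonds that change: each is joined to Si1 on both sides of the arrow.

Counted from the minimum at the reactant end of the path, the energies are electronic, at B3LYP-D3(BJ)/def2-SVP in the gas phase; how far a bond has come is measured by the share made of its change in Wiberg bond order from end to end of the path. The barrier comes to 37.2 kcal/mol, the reaction energy to +31.1 kcal/mol. At the saddle point Si1-O4 measures 1.86 Å (bond order 0.41) and Si1-C2 measures 2.06 Å (bond order 0.48). 52%: so far, on the mean, the two forming and breaking bonds have come at the saddle point; over 56 steps of the class, computed alike, the median is 53%, and the middle eight tenths run from 50% to 61%: this step lies inside that span. Halved at the median of their reaction energies, +31.7 kcal/mol, these steps show a median of 51% at the saddle points of the less uphill half and of 57% in the other half: in this class the bonds have come less far at the saddle points of the less uphill steps; this step is of the less uphill half. Three classes computed alike, in the order of their median reaction energies, each with that median and with the median of how far the bonds have come at its saddle points: 231 steps of the kind a diimide reduction of an alkene: -71.4 kcal/mol, 21%; 153 steps of the kind a hetero-Diels-Alder reaction of a heterodiene with an alkene: -28.7 kcal/mol, 36%; this step's own class, 56 steps: +31.7 kcal/mol, 53%. Within 8 points of the median of this step's class: there lie eight of ten or more of its steps, and so much a next step of the class has to allow for; less far the less uphill that next step is.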